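Notes on this step, starting at the reactant end, where each bond stands as drawn: `C[N+:1](=[CH2:4])[N-:2]C(=O)C(F)(F)F.NC(=O)[CH:5]=[CH2:9]>>C[N:1]1[CH2:4][CH2:9][C@H:5](C(N)=O)[N:2]1C(=O)C(F)(F)F`.

As drawn, from left to right, this step is a 1,3-dipolar cycloaddition of an azomethine imine to an alkene.

On the left sit two separate molecules. In `[CH2:4]=[N+:1](C)[N-:2]C(=O)C(F)(F)F`, N1 carries a methyl group, is joined to C4 by a double bond and to N2 by a single bond, and bears the formal plus charge. N2 bears the formal minus charge and also holds a carbonyl group with a trifluoromethyl group on it. C4 is a methylene end. In `[CH2:9]=[CH:5]C(N)=O`, C5 and C9 share the double bond, C5 carries the carbamoyl group, and C9 is the methylene end.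

On the right, the product as drawn holds a five-membered ring with two neighbouring nitrogen atoms. The ring runs N1, C4, C9, C5, N2 and back to N1. N1 keeps its methyl group, N2 keeps its carbonyl group, and C5 keeps the carbamoyl group. Reading the labels across the arrow, C4-C9 forms and N2-C5 forms. C4-N1 drops to a single bond, and C9-C5 drops to a single bond. N1 and N2 carry no formal charge on the right. The transition state studied here is exo, with the carbamoyl group as the reference group, and that group's carbonyl is s-cis to the reacting C9-C5 double bond.

Conventions for these notes: unless something else is named, an energy here is an electronic energy at B3LYP-D3(BJ)/def2-SVP in the gas phase and a barrier is counted from the complex of the two partners. Also, bond orders are Wiberg bond orders in the IAO basis and charges are IAO charges.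

Two distances to watch from here on are C4-C9 and N2-C5. 25% of the way along the stretch of the path in which the bonds change, the electronic energy at B3LYP-D3(BJ)/def2-SVP in the gas phase lies 7.1 kcal/mol above the complex of the two partners; C4-C9 measures 2.29 Å (bond order 0.24), N2-C5 measures 2.48 Å (0.13).

Where does the transition state lie? The transition state comes at 37% of the stretch of the path in which the bonds change. How high is it? The climb comes out as an 8.5 kcal/mol barrier in electronic energy above the complex of the two partners at B3LYP-D3(BJ)/def2-SVP in the gas phase, set beside a 13.1 kcal/mol barrier in electronic energy above the complex of the two partners at ωB97M-V/def2-TZVP//B3LYP-D3(BJ)/def2-SVP in the gas phase.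

How far have the forming bonds come at that saddle point? Early or late is judged here by the bond orders: on average the two forming bonds have come 33% of their way at the transition state (early under 40%, late over 60%), which makes it early; the place on the way, in per cent of the stretch, is a second measure. Which of C4-C9 and N2-C5 has come further there? At the transition state, C4-C9 is further along than N2-C5.

Do these two bonds change together or one after the other? Along the path N2-C5 lags behind C4-C9. At what place on the stretch does each bond reach its midpoint? C4-C9 is half changed at 40% of the stretch of the path in which the bonds change, and N2-C5 is half changed at 65% of that stretch. As for the overall profile, the path runs in one stage.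

Then C4-C9 and N2-C5 once more. 100% of the way along the stretch of the path in which the bonds change, the electronic energy at B3LYP-D3(BJ)/def2-SVP in the gas phase lies 21.2 kcal/mol below the complex of the two partners; C4-C9 measures 1.54 Å (bond order 0.98), N2-C5 measures 1.63 Å (0.87).

From the point at 100% of that stretch the energy has 8.7 kcal/mol yet to fall to the minimum at the product end of the path. The calculation gives a reaction energy that comes to -29.9 kcal/mol in electronic energy between the minima at the two ends of the path at B3LYP-D3(BJ)/def2-SVP in the gas phase.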